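The 3-fluorophenyl member: `CC(C)/[CH:8]=[S+:2]/[O-:3].Fc1cccc([C:7]#[CH:1])c1>>CC(C)[C@@H:8]1[S:2][O:3][CH:1]=[C:7]1c1cccc(F)c1`

The tert-butyl member: `CC(C)/[CH:8]=[S+:2]/[O-:3].CC(C)(C)[C:7]#[CH:1]>>CC(C)[C@H:8]1[S:2][O:3][CH:1]=[C:7]1C(C)(C)C`

One class holds both reactions shown: taken from left to right as drawn, either one is a 1,3-dipolar cycloaddition of a sulfine (a thiocarbonyl oxide) to an alkyne.

Both left-hand sides start from the same sulfine: C8 carries a hydrogen and an isopropyl group and is double-bonded to S2, and S2 is positive and bound to the negative O3. The partner in each member is a terminal alkyne, C7 triple-bonded to C1, with a hydrogen on C1. Each right-hand side is one molecule, a five-membered ring running C8, S2, O3, C1, C7 and back to C8.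

Two bonds form, the same two in both members: C8-C7 and O3-C1. C8-S2 drops to a single bond. C7-C1 drops to a double bond. The formal charges on S2 and O3 are gone. Every atom pair bonded on the left is still bonded on the right.

The one thing that changes between the members is the group on C7. In the 3-fluorophenyl member, C7 is bound to a carbon of a benzene ring, and the fluorine stands meta to that carbon. In the tert-butyl member, C7 is bound to a quaternary carbon carrying three methyl groups. On the left, the group sits on the alkyne carbon C7. On the right, it sits on the ring carbon C7, which holds the new bond to C8 and the double bond to C1. On both sides, then, it stands directly on an atom whose bonds change.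

The four reaction energies are electronic energies, computed for the gas phase; the same structures, those optimised at B3LYP-D3(BJ)/def2-SVP, are used at both levels; two reaction energies within 1.0 kcal/mol of each other are too close to call; otherwise the more negative one is named as the lower; a reaction energy is, for both members, the difference between the separate, relaxed molecules of the two sides, left-hand side subtracted from right-hand side.

At B3LYP-D3(BJ)/def2-SVP the 3-fluorophenyl member shows a reaction energy of -66.4 kcal/mol, the tert-butyl member one of -62.8 kcal/mol; the difference comes to 3.6 kcal/mol, and the lower value belongs to the 3-fluorophenyl member.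

At ωB97M-V/def2-TZVP, -52.9 kcal/mol is computed as the reaction energy of the 3-fluorophenyl member, -49.6 kcal/mol as that of the tert-butyl member: the 3-fluorophenyl member is lower in reaction energy by 3.3 kcal/mol.

On paper, the tert-butyl member's reaction forwards and the 3-fluorophenyl member's backwards add up to an exchange, whose energy is the tert-butyl member's reaction energy less the 3-fluorophenyl member's.

The 3-fluorophenyl member's reaction energy shifts by +13.5 kcal/mol between B3LYP-D3(BJ)/def2-SVP and ωB97M-V/def2-TZVP; the tert-butyl member's shifts by +13.2 kcal/mol; the difference reads +3.6 kcal/mol at B3LYP-D3(BJ)/def2-SVP and +3.3 kcal/mol at ωB97M-V/def2-TZVP and so changes by 0.3 kcal/mol.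

Within the class (566 counted pairs from 461 reactions), the median sizes are 11.6 kcal/mol for the shift of a reaction energy and 0.6 kcal/mol for the change of a difference; in eight pairs out of ten the change stays at 1.8 kcal/mol or less; 435 pairs can be ranked at B3LYP-D3(BJ)/def2-SVP, and at ωB97M-V/def2-TZVP the ranking is unchanged in 374, reversed in none and lost, as too close, in 61; this pair is part of that count.

For a pair of the class that was not counted, estimate the difference at ωB97M-V/def2-TZVP by the one at B3LYP-D3(BJ)/def2-SVP; eight times out of ten the two lie within 1.8 kcal/mol; the lower member stays the lower in 374 of 435 pairs that can be ranked; one reaction energy alone shifts by 11.6 kcal/mol in the median, at least double the 0.6 kcal/mol of a difference; the 1.8 kcal/mol reflects how the differences scatter, not how accurate either level is.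

This pair's own difference changes by 0.3 kcal/mol between the two settings, within the rule's 1.8 kcal/mol; and the 3-fluorophenyl member keeps the lower reaction energy from B3LYP-D3(BJ)/def2-SVP to ωB97M-V/def2-TZVP.

How often such an estimate holds was counted on some computed cases of the class; for further cases it may hold less often.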